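Exam question: for the step `COC(=O)[CH-:5][S@@+:6](C)[CH2:3][C:1](N(C)C)=[CH2:9]>>COC(=O)[C@H:5]([CH2:9][C:1](N(C)C)=[CH2:3])[S:6]C`, trace the path from the reactant end to the product end, and state where the transition state lies and how the bonds change along the way.

Answer: C9-C5 forms and C3-S6 breaks. In the reactant, C5 carries the ester group and the formal negative charge, and it is bonded to S6, which carries the formal positive charge and a methyl group. S6 is also bonded to the methylene carbon C3. C3 is bonded to C1, which bears the dimethylamino group and is doubly bonded to the methylene end C9. The reacting atoms thus form a chain that runs C5, S6, C3, C1, C9, and the new bond C9-C5 links the two ends of this chain. In the product, S6 is a neutral sulfide sulfur that remains on C5, and C5 also holds C9. The double bond has moved as drawn: C9-C1 drops to a single bond and C1-C3 rises to a double bond. The ester group, the methyl group and the dimethylamino group stay where they are on both sides of the arrow.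

The step drawn here, read from left to right, is a [2,3]-sigmatropic rearrangement of an allylic sulfonium or ammonium ylide.

As to conventions, the setting, unless another is named: electronic energy, B3LYP-D3(BJ)/def2-SVP, the gas phase, with a barrier measured from the minimum at the reactant end of the path. For the bonds, the bond orders are of Wiberg's kind, in the IAO basis.

The atoms to watch are C5 and C9, which end up bonded, and C3 and S6, which end up apart. For these four atoms, the point at 25% of the stretch of the path in which the bonds change has an electronic energy at B3LYP-D3(BJ)/def2-SVP in the gas phase of 7.1 kcal/mol above the minimum at the reactant end of the path, with 2.97 Å for C9-C5 (bond order 0.05), 2.12 Å for C3-S6 (0.60).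

Where does the transition state lie? The transition state lies at 50% of the stretch of the path in which the bonds change.

How high is it? The calculation finds a barrier of 10.9 kcal/mol in electronic energy above the minimum at the reactant end of the path at B3LYP-D3(BJ)/def2-SVP in the gas phase. Beside it stands a barrier of 21.1 kcal/mol in electronic energy above the minimum at the reactant end of the path at ωB97M-V/def2-TZVP//B3LYP-D3(BJ)/def2-SVP in the gas phase.

Which of the two bonds has come further at the transition state? At the transition state, C9-C5 is less advanced than C3-S6.

Is the transition state early, central or late? Early or late is judged here by the bond orders: on average the two forming and breaking bonds have come 40% of their way at the transition state (early under 40%, late over 60%), which makes it central; the place on the way, in per cent of the stretch, is a second measure.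

Then C9-C5 and C3-S6 are read once more: the point at 97% of the stretch of the path in which the bonds change has an electronic energy at B3LYP-D3(BJ)/def2-SVP in the gas phase of 16.4 kcal/mol below the minimum at the reactant end of the path, with 1.67 Å for C9-C5 (bond order 0.88), 2.90 Å for C3-S6 (0.02).

From the point at 97% of that stretch the energy has 20.5 kcal/mol yet to fall to the minimum at the product end of the path. Over the step as a whole, the calculation gives a reaction energy of -36.9 kcal/mol in electronic energy between the minima at the two ends of the path at B3LYP-D3(BJ)/def2-SVP in the gas phase.

Do the two bonds change together or one after the other? Along the path C3-S6 changes before C9-C5. C3-S6 is half changed at 41% of the stretch of the path in which the bonds change, and C9-C5 is half changed at 72% of that stretch. Along the path the bonds change in one stage.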